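How does the step `N#Cc1cccc([N:5]=[N+:7]=[N-:3])c1.CC(=O)[C:2](C)=[CH2:1]>>CC(=O)[C@:2]1(C)[N:3]=[N:7][N:5](c2cccc(C#N)c2)[CH2:1]1` run from its reactant end to its product end?

The ring in which the bonds change has five atoms: N5, N7 and N3 from the azide chain, C2 and C1 from the alkene. In `N#Cc1cccc([N:5]=[N+:7]=[N-:3])c1`, N5 carries the benzene ring, which has the cyano group in the meta position. N7, in the middle of the chain, bears the formal positive charge, and N3, at its end, bears the formal negative charge. In `CC(=O)[C:2](C)=[CH2:1]`, C1 is the methylene end of the double bond, and C2 carries a methyl group and an acetyl group. The drawn product `CC(=O)[C@:2]1(C)[N:3]=[N:7][N:5](c2cccc(C#N)c2)[CH2:1]1` closes the ring. Two bonds form: N5-C1 joins the nitrogen that holds the benzene ring to the methylene end, and N3-C2 joins the end nitrogen of the chain to the carbon with the two groups. N5-N7 drops to a single bond, and C1-C2 drops to a single bond. N7-N3 is drawn as a double bond on both sides of the arrow. In the drawn product, N5 is bonded to the benzene ring, N7 and C1, and both formal charges are gone. The cyano group and the acetyl group take no part in the drawn bond changes.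

As drawn, from left to right, this step is a 1,3-dipolar cycloaddition of an azide to an alkene.

Unless something else is named, barriers are counted from the complex of the two partners and given in electronic energy, in the gas phase, at B3LYP-D3(BJ)/def2-SVP. Throughout, by bond order is meant the Wiberg bond order in the IAO basis.

Along the path, the atoms to watch are N5 with C1 and N3 with C2. Once 25% of the stretch of the path in which the bonds change lies behind, the electronic energy at B3LYP-D3(BJ)/def2-SVP in the gas phase has come to 16.6 kcal/mol above the complex of the two partners; N5-C1 measures 2.27 Å (bond order 0.18), N3-C2 measures 2.45 Å (0.13).

How high is the barrier? The calculation gives a 19.1 kcal/mol barrier in electronic energy above the complex of the two partners at B3LYP-D3(BJ)/def2-SVP in the gas phase. Beside it stands a 22.7 kcal/mol barrier in electronic energy above the complex of the two partners at ωB97M-V/def2-TZVP//B3LYP-D3(BJ)/def2-SVP in the gas phase.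

Where on the path does the transition state lie? 43% of the stretch of the path in which the bonds change lies before the transition state. How far have the bond changes come there? Judged by how far the bond changes have come at the transition state, 34% on average (under 40% early, over 60% late), the transition state is early; the per cent of the stretch says where it lies on the way, which is another measure. The shape there is s-cis: the non-reacting carbonyl group on C2 has its oxygen on the same side of its bond to C2 as the double bond C1-C2. The path runs in one stage.

Now look again at N5-C1 and N3-C2, the two new bonds. Once 74% of the stretch of the path in which the bonds change lies behind, the electronic energy at B3LYP-D3(BJ)/def2-SVP in the gas phase has come to 7.1 kcal/mol above the complex of the two partners; N5-C1 measures 1.74 Å (bond order 0.76), N3-C2 measures 1.90 Å (0.66).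

From the point at 74% of that stretch the energy has 27.9 kcal/mol yet to fall to the minimum at the product end of the path. The step has a reaction energy that comes to -20.8 kcal/mol in electronic energy between the minima at the two ends of the path at B3LYP-D3(BJ)/def2-SVP in the gas phase.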